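What has to be made and what has to be broken in this reaction: `Cl/[CH:9]=[CH:4]/[CH:8]=[CH2:2].N#C/[CH:7]=[CH:3]\C#N>>N#C[C@H:7]1[CH2:2][CH:8]=[CH:4][C@H:9](Cl)[C@H:3]1C#N`?

As drawn, from left to right, this step is a Diels-Alder reaction.

Two bonds have to be made: C2-C7 forms and C9-C3 forms. No bond has to be broken outright. Three double bonds are involved instead: C2-C8 drops to a single bond, C4-C9 drops to a single bond, and C7-C3 drops to a single bond. In the same step C8-C4, a single bond in the reactant, rises to a double bond.

Now look at the two partners. The molecule `[CH2:2]=[CH:8]/[CH:4]=[CH:9]/Cl` is a conjugated diene, a chain of four carbons running C2, C8, C4, C9. C2 is a methylene end with two hydrogens, C8 and C4 bear one hydrogen each, and C9 bears one hydrogen and the chlorine. As drawn, the chlorine and C8 stand trans across the C4-C9 double bond. The molecule `N#C/[CH:7]=[CH:3]\C#N` is an alkene whose two carbons, C7 and C3, each bear one hydrogen and one cyano group, and the two cyano groups stand cis across the C7-C3 double bond.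

The new bonds join the two ends of the diene chain to the two alkene carbons: the methylene end C2 meets C7, and the chlorine-bearing C9 meets C3. At the saddle point the reacting atoms form a ring of six atoms, and the shape is exo.

The product is a six-membered carbon ring whose one double bond is C8-C4. In that ring C2 is a methylene group, C9 bears the chlorine, and C3 and C7 bear the cyano groups. C9, C3 and C7 are stereocentres as drawn.

Counted from the separated molecules: electronic energies, gas phase, geometries from B3LYP-D3(BJ)/def2-SVP throughout. At B3LYP-D3(BJ)/def2-SVP this step's barrier is 12.2 kcal/mol, at B3LYP-D3(BJ)/def2-TZVP 15.6 kcal/mol: a move by +3.4 kcal/mol. Among the 3,831 steps of its class computed alike the median move is +4.1 kcal/mol; between +3.3 kcal/mol and +5.1 kcal/mol lie eight of ten: this step lies inside that span. A next step of this class computed alike: its barrier at B3LYP-D3(BJ)/def2-SVP plus the class's median, give or take 1.0 kcal/mol, is what to expect at B3LYP-D3(BJ)/def2-TZVP: it held in eight of ten or more of these steps. Held against this step: the sum, 16.3 kcal/mol, lies 0.7 kcal/mol from the barrier at B3LYP-D3(BJ)/def2-TZVP, 15.6 kcal/mol: inside the allowance.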